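Student: One saddle point of this azide seems to come with several numbers, so which of them is "the barrier"?

Tutor: Let us start with the bonds that have to be made and broken. In `COC(=O)O[CH2:6][C:5](=O)[N:4]=[N+:7]=[N-:3]`, the methylene carbon C6 carries the oxygen of the carbonate group and is bonded to the carbonyl carbon C5, and C5 carries N4, the inner end of the three-nitrogen chain. C6-C5 breaks, N4-N7 breaks, and C6-N4 is the new bond. The methylene group has moved from carbon to nitrogen. C5-N4 rises to a double bond, which gives `COC(=O)OCN=C=O`, and N7-N3 rises to a triple bond in the departing `N#N`.

Two questions are open now. How high does the saddle point of this change lie above the reactant? And does that height stay the same when the geometries are kept and the energy is worked out at another level of theory?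

A height needs a convention before it can be quoted at all. Unless something else is named, an energy here is an electronic energy at ωB97M-V/def2-TZVP on geometries from B3LYP-D3(BJ)/def2-SVP in the gas phase, and a barrier is counted from the reactant at its lowest located minimum. On that convention, the calculation arrives at a barrier in electronic energy above the reactant at its lowest located minimum at ωB97M-V/def2-TZVP//B3LYP-D3(BJ)/def2-SVP in the gas phase that comes to 31.0 kcal/mol.

Now keep the structures just as they are and change the level alone. Every value in the next sentence belongs to the same saddle point and the same reactant. On the geometries optimised at B3LYP-D3(BJ)/def2-SVP, the saddle point's and those of the minima on both sides, the barrier in electronic energy above the reactant at its lowest located minimum in the gas phase comes to 38.3 kcal/mol at B3LYP-D3(BJ)/def2-SVP, 33.3 kcal/mol at M06-2X/6-311+G(d,p), 35.7 kcal/mol at M06-2X/6-31G(d), 35.8 kcal/mol at ωB97X-D/def2-TZVP and 31.0 kcal/mol at ωB97M-V/def2-TZVP.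

You can also read these values one at a time against the level that supplied the geometries. Take the first comparison: going from B3LYP-D3(BJ)/def2-SVP to M06-2X/6-31G(d)//B3LYP-D3(BJ)/def2-SVP, in electronic energy in the gas phase, lowers the barrier, counted from the reactant at its lowest located minimum, by 2.5 kcal/mol. Here is the second: going from B3LYP-D3(BJ)/def2-SVP to ωB97X-D/def2-TZVP//B3LYP-D3(BJ)/def2-SVP, in electronic energy in the gas phase, lowers the barrier, counted from the reactant at its lowest located minimum, by 2.4 kcal/mol. The third comparison runs the same way: going from B3LYP-D3(BJ)/def2-SVP to M06-2X/6-311+G(d,p)//B3LYP-D3(BJ)/def2-SVP, in electronic energy in the gas phase, lowers the barrier, counted from the reactant at its lowest located minimum, by 4.9 kcal/mol.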